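The bonds that have to be made and broken are those of the reaction as drawn, `[CH:4]#[N+:6][S-:3].FC(F)(F)Oc1ccc([C:9]#[N:7])cc1>>FC(F)(F)Oc1ccc(-[c:9]2[s:3][n:6][cH:4][n:7]2)cc1`. As drawn, from left to right, this step is a 1,3-dipolar cycloaddition of a nitrile sulfide to a nitrile. Two bonds form, C4-N7 and S3-C9, and the drawing marks none as broken. The left side holds two separate molecules. One is the nitrile sulfide `[CH:4]#[N+:6][S-:3]`, a chain of three heavy atoms running C4, N6, S3. C4 carries one hydrogen and is triple-bonded to N6. N6 holds a formal positive charge, and S3, bound to N6 alone, holds a formal negative charge. The other molecule is the nitrile `[N:7]#[C:9]c1ccc(OC(F)(F)F)cc1`, a benzene ring with a cyano group and, para to that group, a trifluoromethoxy group. In the cyano group C9 is triple-bonded to N7; C9 is also bound to a ring carbon, and N7 has no further neighbour. The new C4-N7 bond joins the hydrogen-bearing end of the chain to the cyano nitrogen. The new S3-C9 bond joins the sulfur end of the chain to the cyano carbon. The right side holds one neutral molecule, `FC(F)(F)Oc1ccc(-[c:9]2[n:7][cH:4][n:6][s:3]2)cc1`, in which a benzene ring is attached to a five-membered thiadiazole ring. Within the thiadiazole, S3 lies between C9 and N6, and C4, bearing the hydrogen, lies between N6 and N7. C4-N6 and N7-C9, triple bonds on the left, are ring bonds on the right. One set of geometries, optimised at B3LYP-D3(BJ)/def2-SVP, serves both levels; all energies are electronic energies in the gas phase; reaction energies are differences between the separate, relaxed molecules of the two sides. This step's reaction energy reads -56.9 kcal/mol at B3LYP-D3(BJ)/def2-SVP and -54.0 kcal/mol at B3LYP-D3(BJ)/def2-TZVP: a shift of +2.9 kcal/mol. Over 61 counted steps of this class, the median shift is +3.3 kcal/mol, with eight of ten between +2.6 kcal/mol and +4.0 kcal/mol; among those counted, this step lies inside that span. On a further step of the class, add 3.3 kcal/mol to its reaction energy at B3LYP-D3(BJ)/def2-SVP to estimate the one at B3LYP-D3(BJ)/def2-TZVP, allowing 0.7 kcal/mol, as far as that span reaches from the median; it is the shift's spread that the margin measures: how near either level comes to the true value is another matter. Applied to this step, the rule turns -56.9 kcal/mol into -53.6 kcal/mol (plus 3.3 kcal/mol); the value computed at B3LYP-D3(BJ)/def2-TZVP is -54.0 kcal/mol; 0.4 kcal/mol apart, inside the margin.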